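The forecaster thought first of two double bonds that would have to close on each other into a small ring. The reactants are `N[C:5](N)=[N:1]O` and `C[C:7](N)=[O:9]`, and the product is `C[C@:7]1(N)[O:9][C:5](N)(N)[N:1]1O`. As drawn, C7-N1 forms and O9-C5 forms. C7-O9 drops to a single bond, and C5-N1 drops to a single bond. The product holds a ring of four atoms as drawn.

What would such a closure cost? The forecaster reasoned that the two pi systems would overlap weakly as they approach. It reasoned that the amide would give up its delocalisation once C7 is saturated, and that the guanidine part would give up its own once C5 carries four single bonds. The forecaster judged that the amino group on C7 would temper the pull of the carbonyl carbon, so the barrier should be high.

What should the transition state look like? The forecaster concluded that the product would lie above the reactants. It inferred that the transition state should therefore look like the product, late, with both new bonds fairly short.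

How long should each new bond be there? The forecaster pictured N1 as the nucleophilic end of the carbon-nitrogen double bond and C7 as the electrophilic end of the amide. It thought the carbonyl oxygen a poor nucleophile, and it thought C5 a carbon that two amino groups would supply with electron density. The C7-N1 contact was therefore expected to be the tighter of the two.

The saddle point and the energies are the RGD1 data set's: electronic energies at B3LYP-D3/TZVP in the gas phase, each side as the set optimised it, each molecule on its own. The set assigned the saddle point to this reaction with a trained classifier and reports no path followed from it at a DFT level. Bond orders (Wiberg, IAO basis) and IAO charges are ours, at B3LYP-D3(BJ)/def2-SVP on the set's geometries.

How close are C7 and N1 at the saddle point? The reacting atoms form a ring of four atoms there, and the optimised structure has a C7-N1 distance of 1.63 Å at the transition state. On this contact, the forecast of 1.85 Å for C7-N1 came out 0.22 Å too long.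

And the other new bond? The same geometry shows an O9-C5 distance of 2.12 Å. The forecast of 2.05 Å for O9-C5 came out 0.07 Å too short, which counts as a hit.

How far has each bond come? In bond orders, the bond order of O9-C5 at the transition state, 0.22, is smaller than that of C7-N1, 0.70. Counted as shares, C7-N1 stands at 73% of its change in bond order at the transition state, and O9-C5 stands at 25% of its change in bond order. The other two sides of the ring appear as C7-O9 with a bond order of 1.15 and C5-N1 with a bond order of 1.07.

Where does that place the saddle point between the two sides? On average the two forming bonds stand at 49% of their change in bond order. As to its look, the blind forecast that the transition state would be late does not hold: the transition state is central.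

How do the two sides compare in energy? The calculation gives a 26.0 kcal/mol reaction energy. The way back has an 18.2 kcal/mol reverse barrier above the product.

How high is the climb in the forward direction? It comes out as a 44.2 kcal/mol barrier above the separate reactants. Concerning that height, the blind forecast of 40.0 kcal/mol for the barrier came out 4.2 kcal/mol too low.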